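Forecast first. On seeing the two double bonds side by side, the forecaster thought of a formal cycloaddition that closes a small ring. The drawn structures show that much on their own. The reaction is `C/[N:7]=[N:1]\O.N[CH:2]=[O:8]>>C[N:7]1[O:8][C@@H:2](N)[N:1]1O`. Two new bonds are needed: N1-C2 forms and N7-O8 forms. The reacting atoms N1, C2, O8 and N7 then make up a ring of four atoms. In the product N1 still carries its hydroxyl group, N7 its methyl group and C2 its amino group. For naming, partner A is `N[CH:2]=[O:8]`, which bears C2 and O8, and partner B is `C/[N:7]=[N:1]\O`, which bears N1 and N7.

The forecaster reasoned that two double bonds would find it hard to close a four-membered ring thermally, and it expected a high barrier for that reason. It thought of C2 as the electrophilic end of the carbonyl group, and it pictured N1 as the nucleophilic end of the diazene, probably mistakenly, since the hydroxyl group on N1 should make N7 the more nucleophilic end. The forecaster argued that O8 would swing toward N7 as the attack on C2 went on. It assumed that two pi bonds would be given up for two sigma bonds in a small ring, so it expected a product of limited stability. The forecaster inferred a central saddle point from that. It expected both forming bonds to be inside contact distance at the saddle point, and it guessed a length for each of them.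

Now the calculation, geometry before energy. The saddle point has a ring of four reacting atoms, and the path has a single stage. The calculation gives 1.78 Å for N1-C2 and 1.83 Å for N7-O8 at the transition state. For reference, the finished ring shows an N1-C2 distance of 1.53 Å at the product end of the path and an N7-O8 distance of 1.47 Å. The saddle point carries a single imaginary frequency of 788i cm-1.

Note to self on conventions for what follows: the bond orders are of Wiberg's kind, in the IAO basis and the charges are IAO charges, at B3LYP-D3(BJ)/def2-SVP. The calculation finds that the bond order of N1-C2 at the transition state, 0.53, and that of N7-O8, 0.53, are about the same. The two old double bonds are also on the move: the calculation gives a C2-O8 bond order of 1.12 at the transition state and an N1-N7 bond order of 1.35. Measured as progress, on average the two forming bonds stand at 59% of their change in bond order. The calculation also gives a synchronicity of 0.96 at the transition state. On charge flow between the molecules, partner A has given up 0.05 e of charge at the transition state.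

Then the energies. Convention again, stated once: barriers are counted from the complex of the two partners; unless something else is named they are given in electronic energy, in the gas phase, at ωB97M-V/def2-TZVP//B3LYP-D3(BJ)/def2-SVP. The calculation gives a barrier of 79.5 kcal/mol in electronic energy above the complex of the two partners at ωB97M-V/def2-TZVP//B3LYP-D3(BJ)/def2-SVP in the gas phase. The other end of the path lies at a reaction energy of 58.3 kcal/mol in electronic energy between the minima at the two ends of the path at ωB97M-V/def2-TZVP//B3LYP-D3(BJ)/def2-SVP in the gas phase. Where does the cost sit? Split into parts, the 26.9 kcal/mol of electronic energy to distort partner A, the 17.6 kcal/mol of electronic energy to distort partner B and the electronic interaction energy of 27.4 kcal/mol between them add up to the barrier of 71.9 kcal/mol in electronic energy above the separated molecules at B3LYP-D3(BJ)/def2-SVP in the gas phase. Worth remembering for my own reading of that split: the interaction term enters with a positive sign here.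

Verdicts, item by item. On the height of the climb: the blind forecast of 40.0 kcal/mol for the barrier in electronic energy above the complex of the two partners at ωB97M-V/def2-TZVP//B3LYP-D3(BJ)/def2-SVP in the gas phase came out 39.5 kcal/mol too low. On the place of the saddle point along the path: the blind forecast that the transition state would be central holds: the saddle point is central. On the carbon-nitrogen contact: the blind forecast of 1.92 Å for N1-C2 at the transition state came out 0.14 Å too long, which counts as a hit. On the nitrogen-oxygen contact: the forecast of 1.86 Å for N7-O8 came out 0.03 Å too long, which counts as a hit.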